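Let us begin with what the forecaster could see: the structures, the bonds that change, the level, the medium and what was asked. It saw no number of the calculation. On our board stands the reaction as it saw it: `COc1c(N2CC[C@@H]([N:6](CCC[CH2:7][Br:8])C3CC3)[C@H](C)C2)c(F)cc2c(=O)c(C(=O)O)cn(C3CC3)c12>>COc1c(N2CC[C@@H]([N+:6]3(C4CC4)CCC[CH2:7]3)[C@H](C)C2)c(F)cc2c(=O)c(C(=O)O)cn(C3CC3)c12.[Br-:8]`. What happens here is a ring closure in which an amine displaces bromide from its own chain.

In the reactant N6 carries a cyclopropyl group, a ring carbon and a chain of four carbons that ends with C7 bearing Br8. N6-C7 forms and C7-Br8 breaks. The product holds a five-membered ring with a positively charged nitrogen, and bromide stands apart as an ion.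

The forecaster reasoned that a neutral molecule gives an ion pair here. It expected that separation of charge to cost energy in the gas phase. The forecaster thought the four-carbon tether would help, since only a few rotors would freeze. The forecaster argued that the closing ring would keep N6, C7 and Br8 off a straight line at some cost. It judged N6 a somewhat poor nucleophile, with the cyclopropyl group holding the lone pair tightly and the ring carbon hindering it. Bromide was expected to be a good leaving group, and the forecaster thought the large polarisable framework might stabilise the developing charges a little. It expected C7-Br8 to be well stretched at the transition state, and it expected N6-C7 to be well developed there but longer than in the product. The forecaster concluded with one figure for the barrier and one length for each changing bond at the saddle point.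

Now we turn to the calculation, and values are gas-phase free energy (low modes treated after Grimme, 1 atm and 298 K), counted from the minimum at the start of the path. Both energies and geometries were obtained with the neural network potential OrbMol v2.

How high is the step? The calculation gives a barrier of 28.2 kcal/mol. The blind forecast of 25.0 kcal/mol for the barrier was 3.2 kcal/mol too low. Setting the two sides against each other, we have a reaction energy that comes to 2.5 kcal/mol from start to end of the path, with the products still together as an ion pair. One starting conformer underlies the barrier.

Next we look at the two bonds in the transition state. The bond orders are Wiberg values, computed with GFN2-xTB. On the board we write N6-C7 with a bond order of 0.35 in the transition state and C7-Br8 with a bond order of 0.52.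

Then the lengths, beginning with the bond that breaks. The reactant has C7-Br8 of length 1.95 Å at the start of the path. The transition state shows C7-Br8 of length 2.53 Å at the saddle point. The guess of 2.57 Å for C7-Br8 lay 0.04 Å too long.

Now the bond that forms. The product has N6-C7 measuring 1.53 Å in the path's last minimum. The transition state shows N6-C7 at 2.02 Å at the saddle. The guess of 2.05 Å for N6-C7 ended up 0.03 Å too long. The potential approximates ωB97M-V with def2-TZVPD. The uphill reaction energy belongs to the gas phase. A polar solvent stabilises the ammonium and bromide ions, and there such a ring closure runs downhill.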